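Start with what sits on the reacting carbons in `C[C@:2](C(F)(F)F)([CH2:1][CH:6]=[CH2:7])[CH:8]=[CH2:9]`. C2 carries four carbon groups: a methyl group, a trifluoromethyl group, the vinyl arm through C8 and the allyl arm through C1. C7 and C9 are the two open methylene ends of the double bonds. To reach `C/[C:2](C(F)(F)F)=[CH:8]/[CH2:9][CH2:7][CH:6]=[CH2:1]`, C7-C9 forms and C1-C2 breaks. C6-C1 and C2-C8 each rise to a double bond, and C7-C6 and C8-C9 each drop to a single bond. The six reacting atoms make a ring of six at the transition state, in a chair shape.

How high would one put the climb from the drawings alone? The forecaster reasoned that the fully substituted C2 leaves the breaking bond crowded and weakened. It reasoned that stretching this bond should bring relief, and that the trifluoromethyl group would pull electron density out of it and make it readier to stretch. The barrier was therefore expected to lie below that of an unsubstituted diene. For the reaction energy, the forecaster argued that trading a quaternary carbon and a monosubstituted alkene for a trisubstituted alkene and an open chain should be a gain. It thought that the trifluoromethyl group on the alkene would repay less than an alkyl group, so that the step should release a moderate amount of energy.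

Now the convention for the energies: barriers are counted from the reactant at its lowest located minimum; unless something else is named they are given in electronic energy, in the gas phase, at ωB97M-V/def2-TZVP//B3LYP-D3(BJ)/def2-SVP. For this rearrangement the calculation gives a barrier in electronic energy above the reactant at its lowest located minimum at ωB97M-V/def2-TZVP//B3LYP-D3(BJ)/def2-SVP in the gas phase that comes to 39.2 kcal/mol. On the height of the climb, the blind forecast of 30.0 kcal/mol for the barrier in electronic energy above the reactant at its lowest located minimum at ωB97M-V/def2-TZVP//B3LYP-D3(BJ)/def2-SVP in the gas phase was 9.2 kcal/mol too low. Across the step the two sides differ by a 1.5 kcal/mol reaction energy in electronic energy between the separate, relaxed molecules of the two sides at ωB97M-V/def2-TZVP//B3LYP-D3(BJ)/def2-SVP in the gas phase. The blind forecast of -7.0 kcal/mol for the reaction energy in electronic energy between the separate, relaxed molecules of the two sides at ωB97M-V/def2-TZVP//B3LYP-D3(BJ)/def2-SVP in the gas phase was 8.5 kcal/mol too low.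

The same saddle point carries other numbers once the method is changed: keeping the structures of the saddle point and of the minima on both sides as B3LYP-D3(BJ)/def2-SVP gave them, the barrier in electronic energy above the reactant at its lowest located minimum in the gas phase is 31.8 kcal/mol at B3LYP-D3(BJ)/def2-SVP, 36.6 kcal/mol at M06-2X/6-311+G(d,p), 35.9 kcal/mol at M06-2X/6-31G(d), 38.6 kcal/mol at ωB97X-D/def2-SVP and 39.2 kcal/mol at ωB97M-V/def2-TZVP. Taking the shifts one at a time, set against B3LYP-D3(BJ)/def2-SVP, M06-2X/6-31G(d)//B3LYP-D3(BJ)/def2-SVP raises the barrier, counted from the reactant at its lowest located minimum, by 4.2 kcal/mol, both in electronic energy in the gas phase. With the other basis, set against B3LYP-D3(BJ)/def2-SVP, M06-2X/6-311+G(d,p)//B3LYP-D3(BJ)/def2-SVP raises the barrier, counted from the reactant at its lowest located minimum, by 4.9 kcal/mol, both in electronic energy in the gas phase. Finally, set against B3LYP-D3(BJ)/def2-SVP, ωB97X-D/def2-SVP//B3LYP-D3(BJ)/def2-SVP raises the barrier, counted from the reactant at its lowest located minimum, by 6.9 kcal/mol, both in electronic energy in the gas phase.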